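What sits on the reacting atoms here, and what stands right next to them? You can read that off the drawing: `C1COC([C:6]#[N+:7][S-:2])O1.CS[CH:9]=[CH2:1]>>CS[C@@H:9]1[C:6](C2OCCO2)=[N:7][S:2][CH2:1]1`. The step drawn here, read from left to right, is a 1,3-dipolar cycloaddition of a nitrile sulfide to an alkene.

Take the left-hand molecule. You have a chain of three atoms, C6, N7 and S2, with a triple bond between C6 and N7. N7 carries a formal positive charge, S2 carries a formal negative charge, and S2 is the end of the chain. What stands on C6? A ring carbon with one hydrogen, lying between the two oxygen atoms of a five-membered ring; the other two ring atoms are methylene carbons.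

Now the right-hand molecule, methyl vinyl sulfide. Its double bond joins C9 and C1. C9 bears one hydrogen and a sulfur atom with a methyl group on it. C1 is the methylene end, with two hydrogens and no other substituent.

Which atoms meet? The new bond C6-C9 joins the carbon end of the chain to the alkene carbon that bears sulfur, and the new bond S2-C1 joins the sulfur end of the chain to the methylene end. Two bonds form, and none breaks. C9-C1 drops to a single bond. C6-N7, drawn triple on the left, is drawn double on the right.

What do you have in the product? A new five-membered ring of C9, C6, N7, S2 and C1, with no formal charges. C6 now bears the oxygen-containing ring and a double bond to N7; C9 bears the methylthio group and a hydrogen, and is drawn as a stereocentre with one configuration.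

Electronic energies in the gas phase, barriers from the separated molecules; both levels on geometries from B3LYP-D3(BJ)/def2-SVP. -10.1 kcal/mol: by so much this step's barrier moves from B3LYP/def2-SVP, 13.0 kcal/mol, to B3LYP-D3(BJ)/def2-SVP, 2.9 kcal/mol. That move has a median of -9.6 kcal/mol in its class (453 steps computed alike) and runs from -11.5 kcal/mol to -7.5 kcal/mol in eight of ten: this step lies inside that span. In eight of ten or more of these steps the class's median, added to the barrier at B3LYP/def2-SVP, gave the barrier at B3LYP-D3(BJ)/def2-SVP to within 2.1 kcal/mol: on a next step of the class computed alike allow for that much. For this step too the sum came within the allowance: 3.4 kcal/mol, 0.5 kcal/mol from its barrier at B3LYP-D3(BJ)/def2-SVP.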